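`C[C@H:4]1[CH:6]=[C:5](c2ccc([N+](=O)[O-])cc2)[CH2:8][C:7]1=[O:3]>>C/[CH:4]=[CH:6]/[C:5](c1ccc([N+](=O)[O-])cc1)=[CH2:8].[C-:7]#[O+:3]`

`C[C@@H:4]1[CH:6]=[C:5](C(F)(F)F)[CH2:8][C:7]1=[O:3]>>C/[CH:4]=[CH:6]/[C:5](C(F)(F)F)=[CH2:8].[C-:7]#[O+:3]`

Taken from left to right as drawn, the one reaction is a cheletropic loss of carbon monoxide from a cyclic ketone to a diene and so is the other.

Same in both the 4-nitrophenyl member and the trifluoromethyl member: the left-hand side is one molecule, a five-membered ring running C4, C6, C5, C8, C7, with a methyl group on C4, a double bond between C6 and C5, and C7 as the ketone carbon carrying O3. The right-hand side of each is two molecules: an open-chain diene, and carbon monoxide, which consists of C7 and O3. In both, two bonds break, C4-C7 and C8-C7, and the ring is gone. No bond on the right joins two atoms that were unbonded on the left. What the right-hand side has instead are new orders between atoms already joined: C4-C6 rises to a double bond, C5-C8 rises to a double bond, and C6-C5 drops to a single bond. C7-O3, drawn double on the left, is drawn triple on the right. The diene chain reads methyl, C4, C6, C5, C8, with C8 a terminal methylene.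

The one changed group is the substituent on C5: 4-nitrophenyl in the 4-nitrophenyl member, trifluoromethyl in the trifluoromethyl member. It sits on C5 on both sides, attached through a carbon atom of its own. C5 is itself an atom whose bonds change, in C6-C5 and C5-C8. On the left, C5 has no bond to C7; C8 stands between them. The nitro group stands at the para position of its phenyl ring, at the end remote from C5.

The level B3LYP-D3(BJ)/def2-SVP and the gas phase are common to the four reaction energies; the same structures, optimised at B3LYP-D3(BJ)/def2-SVP, are used for both kinds of energy, and the harmonic frequencies come from that level; either member's reaction energy is a difference between the separate, relaxed molecules of the two sides: right-hand side less left-hand side; a difference of 1.0 kcal/mol or less is too close to call; above that, the lower reaction energy is the more negative or less positive one; in the zero-point-corrected energy each molecule's electronic energy is raised by the zero-point energy of its harmonic vibrations.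

Taken in electronic energy, the reaction energy is 30.0 kcal/mol in the 4-nitrophenyl member's case and 28.5 kcal/mol in the trifluoromethyl member's: a difference of 1.5 kcal/mol, and the trifluoromethyl member lies lower.

For the reaction energy in the zero-point-corrected energy the calculation returns 25.8 kcal/mol for the 4-nitrophenyl member and 24.4 kcal/mol for the trifluoromethyl member; the two differ by 1.4 kcal/mol, with the trifluoromethyl member the lower.

The difference, the trifluoromethyl member's reaction energy less the 4-nitrophenyl member's, is what a formal exchange would cost or give: the trifluoromethyl member's reaction forwards together with the 4-nitrophenyl member's backwards.

From electronic energy to the zero-point-corrected energy, -4.2 kcal/mol is the shift of the 4-nitrophenyl member's reaction energy and -4.1 kcal/mol that of the trifluoromethyl member's; with its sign, the difference is -1.5 kcal/mol before and -1.4 kcal/mol after the change, 0.1 kcal/mol apart.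

Within the class (320 counted pairs from 264 reactions), a reaction energy shifts by 4.1 kcal/mol in the median, a difference by 0.1 kcal/mol (sizes only); eight in ten differences change by 0.3 kcal/mol at most; for the 192 pairs that can be ranked in electronic energy, the ranking in the zero-point-corrected energy is the same in 178, reversed in none and too close to call in 14; this pair was itself counted.

For a pair of the class that was not counted, take the difference as it stands in electronic energy and use that value in the zero-point-corrected energy: eight pairs out of ten stay within 0.3 kcal/mol; of the 192 ranked pairs the ranking survives in 178; for a single reaction energy the median shift is 4.1 kcal/mol, two times the difference's 0.1 kcal/mol or more; agreement between the two settings is counted; the accuracy of the harmonic treatment is a separate matter.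

Carried over unchanged, this pair's difference would be off by 0.1 kcal/mol, within the 0.3 kcal/mol allowed; in electronic energy as in the zero-point-corrected energy, the lower reaction energy belongs to the trifluoromethyl member.

How often such an estimate holds was counted on some computed cases of the class; for further cases it may hold less often.

With the geometries unchanged, a better level, ωB97M-V/def2-TZVP, gives electronic reaction energies of +24.4 kcal/mol for the 4-nitrophenyl member and +24.2 kcal/mol for the trifluoromethyl member. By those values the two reaction energies are too close to rank. With zero-point energy, by the same corrections as above, they become +20.2 kcal/mol for the 4-nitrophenyl member and +20.1 kcal/mol for the trifluoromethyl member, so there the two reaction energies are too close to rank.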